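Take the bonds that have to be made and broken in `[BH3-:4][NH3+:1].C[C@H](Cl)[CH:9]=[O:6]>>[BH2:4][NH2:1].C[C@H](Cl)[CH2:9][OH:6]`: H1-O6 and H4-C9 form, H1-N1 and B4-H4 break. As drawn, from left to right, this step is a transfer of two hydrogens from an amine borane to a carbonyl group. What do you see in `[BH3-:4][NH3+:1]`? B4 and N1 are joined by a single bond; B4 bears three hydrogens, H4 among them, and a formal negative charge; N1 bears three hydrogens, H1 among them, and a formal positive charge. And in `C[C@H](Cl)[CH:9]=[O:6]`? An aldehyde: C9 bears one hydrogen and is double-bonded to O6, and its other neighbour is a carbon carrying a chlorine, a methyl group and one hydrogen, a stereocentre drawn with a fixed configuration. What becomes of the double bond? C9-O6 drops to a single bond. You end with `[BH2:4][NH2:1]`, where B4 and N1 each bear two hydrogens and no formal charge, and with the alcohol `C[C@H](Cl)[CH2:9][OH:6]`, whose C9 bears two hydrogens. The zero of every barrier is the separated molecules; no structure was relaxed in a solvent model: each such model acts on the gas-phase geometries as they are; the barriers told here are electronic energies, all at B3LYP-D3(BJ)/def2-SVP. In a conductor-like polarizable continuum model of acetonitrile this step's barrier is 4.8 kcal/mol; in the SMD (solvation model based on density) continuum model of acetonitrile it is 6.2 kcal/mol; that makes a shift of +1.4 kcal/mol. In the class as counted, 292 steps, the median shift of the barrier is +1.4 kcal/mol; eight of ten lie between +1.1 kcal/mol and +1.6 kcal/mol; this step is one of the counted; it lies within that span. Turning to a further step of this class, the estimate of the barrier in the SMD model of acetonitrile is the value in the conductor-like model of acetonitrile plus 1.4 kcal/mol; that estimate has a margin of 0.3 kcal/mol, the farthest that the span runs from its median; the margin speaks of the shift alone and leaves open whether either model is right. Put to this step, the rule gives 4.8 kcal/mol plus 1.4 kcal/mol, or 6.2 kcal/mol: to the tenth the barrier computed in the SMD model of acetonitrile; with nothing added the gap would be 1.4 kcal/mol.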